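Which bonds have to be made and broken in `C[C:7](=[CH2:1])[C:2](F)=[CH2:6].COC[CH:4]=[O:3]>>COC[C@H:4]1[CH2:6][C:2](F)=[C:7](C)[CH2:1][O:3]1`, and what barrier does this step have?

The bonds to make are C6-C4 and C1-O3. As drawn, from left to right, this step is a hetero-Diels-Alder reaction of a diene with a heterodienophile.

Let us take the partners in turn. The diene, `[CH2:1]=[C:7](C)[C:2](=[CH2:6])F`, is a chain of four carbons, C1, C7, C2 and C6, with the double bonds C7-C1 and C6-C2 joined through the single bond C2-C7. Its two ends, C1 and C6, are unsubstituted methylene carbons. The inner carbon C7 carries a methyl group, and the inner carbon C2 carries the fluorine. The heterodienophile, `COC[CH:4]=[O:3]`, is methoxyacetaldehyde. Its reacting double bond is C4-O3: C4 is the carbonyl carbon, bearing one hydrogen and the methoxymethyl group, and O3 is the carbonyl oxygen.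

Now match the ends. C6 of the diene bonds to the carbonyl carbon C4, and C1 bonds to the oxygen O3. No bond breaks outright; four bonds change their order instead. C6-C2 drops to a single bond, C7-C1 drops to a single bond, and C4-O3 drops to a single bond. C2-C7 rises to a double bond.

The product, `COC[C@H:4]1[CH2:6][C:2](F)=[C:7](C)[CH2:1][O:3]1`, has a new six-membered ring with O3 as its one oxygen, set between C1 and C4. C4 is now a stereocentre, bearing hydrogen and the methoxymethyl group, and the ring's double bond carries fluorine on C2 and methyl on C7.

Barriers from the separated molecules, in electronic energy, in the gas phase, on geometries optimised at B3LYP-D3(BJ)/def2-SVP. The barrier of this step: 22.1 kcal/mol at M06-2X/def2-TZVP; 21.7 kcal/mol at ωB97M-V/def2-TZVP; the move, -0.4 kcal/mol. The class's own record, 638 steps computed alike: a median move of -0.2 kcal/mol, eight of ten from -1.2 kcal/mol to +0.8 kcal/mol: this step lies inside that span. The class's median move, -0.2 kcal/mol, is small: what counts on a next step of this class computed alike is the allowance: the barrier at M06-2X/def2-TZVP with the median added came within 1.0 kcal/mol of the barrier at ωB97M-V/def2-TZVP in eight of ten or more of these steps. Tried on this step: 21.9 kcal/mol expected, 21.7 kcal/mol found at ωB97M-V/def2-TZVP: off by 0.2 kcal/mol, inside the allowance.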